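`[CH2:9]=[CH2:1].C[CH:2]=[CH2:3]`

Let us put the bonds on the board. C9-H9 breaks and C1-H1 breaks on the one molecule; C2-H9 forms and C3-H1 forms on the other. The molecule that gives up its two hydrogen atoms is `[CH2:9]=[CH2:1]`, and the one that takes them is `C[CH:2]=[CH2:3]`. We write the whole step as `[CH2:9]=[CH2:1].C[CH:2]=[CH2:3]>>[CH:9]#[CH:1].C[CH2:2][CH3:3]`.

Now we read the rest off the drawing. H9 and H1 sit on neighbouring carbon atoms, C9 and C1, and they end on neighbouring carbon atoms, C2 and C3. In the drawn products, C1-C9 rises to a triple bond in `[CH:9]#[CH:1]`. C2-C3 drops to a single bond in `C[CH2:2][CH3:3]`. At the saddle point the reacting atoms C9, H9, C2, C3, H1 and C1 form a ring of six atoms. The methyl group on C2 is no part of that ring.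

The saddle point and the minima on both sides of it are optimised at B3LYP-D3(BJ)/def2-SVP, and each further level is a single point on those geometries. We leave two questions open on the board. How high is the barrier for handing over two hydrogen atoms in this way? And by how much does the answer differ between the levels we have at hand?

Before we write any energy, we fix our convention: energies are given in electronic energy at B3LYP-D3(BJ)/def2-SVP in the gas phase, unless something else is named, and a barrier is counted from the separated molecules.

We begin with the barrier, and we take the geometry's own level and then the two others by name: on the geometries optimised at B3LYP-D3(BJ)/def2-SVP, the saddle point's and those of the minima on both sides, the barrier in electronic energy above the separated molecules in the gas phase comes to 53.4 kcal/mol at B3LYP-D3(BJ)/def2-SVP, 59.1 kcal/mol at M06-2X/def2-TZVP and 60.2 kcal/mol at ωB97M-V/def2-TZVP.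

Next we ask what the step costs or returns between the two sides. At the geometry's own level we find a reaction energy of 15.4 kcal/mol in electronic energy between the separate, relaxed molecules of the two sides at B3LYP-D3(BJ)/def2-SVP in the gas phase. The second level in our order gives a reaction energy of 12.2 kcal/mol in electronic energy between the separate, relaxed molecules of the two sides at M06-2X/def2-TZVP//B3LYP-D3(BJ)/def2-SVP in the gas phase. From the third we have a reaction energy of 13.1 kcal/mol in electronic energy between the separate, relaxed molecules of the two sides at ωB97M-V/def2-TZVP//B3LYP-D3(BJ)/def2-SVP in the gas phase.

That leaves the shifts of the barrier against the geometry's own level, in the same order. For the one, going from B3LYP-D3(BJ)/def2-SVP to M06-2X/def2-TZVP//B3LYP-D3(BJ)/def2-SVP, in electronic energy in the gas phase, raises the barrier, counted from the separated molecules, by 5.7 kcal/mol. For the other, going from B3LYP-D3(BJ)/def2-SVP to ωB97M-V/def2-TZVP//B3LYP-D3(BJ)/def2-SVP, in electronic energy in the gas phase, raises the barrier, counted from the separated molecules, by 6.8 kcal/mol.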